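`COc1ccc([C:6]#[CH:3])cc1.C1CO[BH:1]O1`

At the alkyne end of this drawing, C6 carries a benzene ring with a methoxy group para to it and C3 carries one hydrogen, while at the boron end, B1 carries H1 and two oxygens: `COc1ccc([C:6]#[CH:3])cc1.C1CO[BH:1]O1>>COc1ccc([C:6](=[CH2:3])[B:1]2OCCO2)cc1`. As drawn, from left to right, this step is a hydroboration of an alkyne by a free monomeric borane, boron and hydrogen adding to one side over four centres. The alkyne, `[CH:3]#[C:6]c1ccc(OC)cc1`, is a terminal one: C3 is the outer carbon and C6 the inner, aryl-bearing carbon. The borane, `[BH:1]1OCCO1`, is a five-membered ring of B1, two oxygens and two methylene carbons, with the methylene carbons joined to each other and each tied to one oxygen. Each oxygen is bonded to B1, so B1 sits between them in the ring. Two bonds form and one breaks. The new C6-B1 bond ties the boron ring to the inner alkyne carbon, the new C3-H1 bond puts the hydrogen on the outer carbon, and B1-H1 breaks. C6-C3 is drawn triple in the alkyne and double on the product side. The product, `[CH2:3]=[C:6]([B:1]1OCCO1)c1ccc(OC)cc1`, is an alkene: C6 now bears the aryl ring and the boron ring, and C3 is a methylene end with the former H1 and its original hydrogen. The geometries come from B3LYP-D3(BJ)/def2-SVP; the barriers, electronic energies in the gas phase, count from the separated molecules. This step's barrier is 34.4 kcal/mol at M06-2X/def2-TZVP and 33.6 kcal/mol at ωB97M-V/def2-TZVP: it moves by -0.8 kcal/mol. Over 126 steps of the class, computed alike, that change has a median of -0.7 kcal/mol; its middle eight tenths run from -1.6 kcal/mol to -0.2 kcal/mol: this step lies inside that span. The steps scatter around the class's median move, -0.7 kcal/mol, by more than its size, so mind the allowance first; on a next step computed alike the M06-2X/def2-TZVP barrier and the class's median together estimate the barrier that ωB97M-V/def2-TZVP would give, allowance 0.9 kcal/mol: eight of ten or more of the steps counted came within the allowance. If nothing is added, this step's barrier at M06-2X/def2-TZVP is 0.8 kcal/mol off the one at ωB97M-V/def2-TZVP; the median puts the sum at 33.7 kcal/mol, a distance of 0.1 kcal/mol: within the allowance. This step belongs to the 126 steps counted.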